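Start with what sits on the reacting atoms in `COC(OC)c1ccc(-[c:9]2[n:4][s:1][c:3](=O)[o:2]2)cc1>>COC(OC)c1ccc([C:9]#[N+:4][S-:1])cc1.O=[C:3]=[O:2]`: C9 carries a benzene ring, and C3 carries a carbonyl oxygen outside the ring. The step drawn here, read from left to right, is a loss of carbon dioxide from a 1,3,4-oxathiazol-2-one to a nitrile sulfide.

The left side is a single molecule, `COC(OC)c1ccc(-[c:9]2[n:4][s:1][c:3](=O)[o:2]2)cc1`. Its heterocycle is a five-membered ring of two carbons, one nitrogen, one sulfur and one oxygen. Going round it, C9 is bonded to N4, N4 to S1, S1 to C3, C3 to O2, and O2 back to C9. Across the benzene ring from C9 stands a dimethoxymethyl group, a carbon with one hydrogen and two methoxy groups.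

The right side holds two molecules. One is the nitrile sulfide `COC(OC)c1ccc([C:9]#[N+:4][S-:1])cc1`, with the atoms C9, N4 and S1 in an open chain on the benzene ring, a formal plus charge on N4 and a formal minus charge on S1. The other is carbon dioxide, `O=[C:3]=[O:2]`, made up of C3, O2 and the carbonyl oxygen of the ring.

Two bonds are gone: C9-O2 breaks and S1-C3 breaks. No new bond joins atoms that were apart on the left side. C3-O2 gains double-bond character, and C9-N4 is drawn as a triple bond on the right side. S1 ends with N4 as its one neighbour, and C9 with N4 and the benzene ring as its two neighbours.

By reaction energy is meant the difference between the separate, relaxed molecules of the two sides; all energies are electronic energies in the gas phase; one set of geometries, optimised at B3LYP-D3(BJ)/def2-SVP, serves both levels. From M06-2X/def2-TZVP to ωB97M-V/def2-TZVP this step's reaction energy goes from 17.1 kcal/mol to 21.7 kcal/mol: a shift of +4.6 kcal/mol. Among the 261 steps counted for this class, the shift has its median at +4.7 kcal/mol; +4.4 kcal/mol to +5.0 kcal/mol holds eight of ten; this step, one of those counted, lies inside that span. On a further step of the class, the class's rule gives that step's reaction energy at ωB97M-V/def2-TZVP as the one at M06-2X/def2-TZVP plus 4.7 kcal/mol; 0.3 kcal/mol is the margin, as far as that span reaches from the median; that margin is on the change of level alone. For this step the rule yields 17.1 kcal/mol plus 4.7 kcal/mol, that is 21.8 kcal/mol, against 21.7 kcal/mol at ωB97M-V/def2-TZVP; the difference, 0.1 kcal/mol, is inside the margin.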